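`Fc1ccccc1[C:4]#[N+:8][S-:6].C[Se][CH:2]=[CH2:1]>>C[Se][C@@H:2]1[S:6][N:8]=[C:4](c2ccccc2F)[CH2:1]1`

`Fc1ccccc1[C:4]#[N+:8][S-:6].C[CH:2]=[CH2:1]>>C[C@H:2]1[S:6][N:8]=[C:4](c2ccccc2F)[CH2:1]1`

Read from left to right, both reactions drawn here are of one class: each is a 1,3-dipolar cycloaddition of a nitrile sulfide to an alkene.

Common to both reactions is the nitrile sulfide, a chain of the three atoms C4, N8 and S6, drawn with a triple bond C4-N8, a formal positive charge on N8 and a formal negative charge on S6. C4 carries a benzene ring with a fluorine atom ortho to the point of attachment. Common as well is the alkene double bond C1-C2, in which C1 is an unsubstituted methylene end. In each reaction two new bonds form, C4-C1 and S6-C2, and no drawn bond breaks. C1-C2 drops to a single bond, and C4-N8, drawn triple in the nitrile sulfide, is drawn double in the product. The one group that differs sits on C2, an atom that gains a bond: the methylseleno member carries a methylseleno group there, attached through selenium, and the methyl member carries a methyl group, attached through carbon. Each product is a neutral five-membered ring of S6, N8, C4, C1 and C2. In it, C4 bears the fluorinated benzene ring, C1 is a ring methylene, and C2 is a stereocentre bearing hydrogen and the varied group.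

Electronic energy and the gas phase apply to every barrier here; a barrier means, for both members, the height above the separated molecules; no lower barrier is named where the two lie within 1.0 kcal/mol; the energies at both levels rest on the geometries optimised at B3LYP-D3(BJ)/def2-SVP. At B3LYP-D3(BJ)/def2-SVP, the methylseleno member has a barrier of 3.9 kcal/mol and the methyl member one of 5.4 kcal/mol; the methylseleno member's is the lower by 1.5 kcal/mol. At ωB97M-V/def2-TZVP the barrier is 9.3 kcal/mol for the methylseleno member and 9.6 kcal/mol for the methyl member; at 0.3 kcal/mol apart the two are too close to call. From B3LYP-D3(BJ)/def2-SVP to ωB97M-V/def2-TZVP the methylseleno member's barrier moves by +5.4 kcal/mol and the methyl member's by +4.2 kcal/mol; the methyl member's barrier less the methylseleno member's makes a gap of +1.5 kcal/mol before the change and of +0.3 kcal/mol after, a move of 1.2 kcal/mol. Among 522 counted pairs that 364 reactions of the class form, the same change of level moves a barrier by 5.1 kcal/mol in the median and a pair's gap by 0.4 kcal/mol, sizes without sign; eight of ten gaps move by 0.8 kcal/mol or less; 284 of the pairs have a gap that is called at B3LYP-D3(BJ)/def2-SVP: at ωB97M-V/def2-TZVP the order is kept in 243 of these, turned round in none and too close to call in 41; this pair is among those counted. Should a further pair of this class come up, the gap at B3LYP-D3(BJ)/def2-SVP stands for the gap at ωB97M-V/def2-TZVP, give or take 0.8 kcal/mol in eight cases of ten; a single barrier is another matter: its median move, 5.1 kcal/mol, is at least twice the gap's, 0.4 kcal/mol; these numbers are on the change of level alone, not on how true either level is. This pair's own move of the gap, 1.2 kcal/mol, lies beyond the 0.8 kcal/mol that covers eight cases of ten; the order of the two is called at B3LYP-D3(BJ)/def2-SVP and too close to call at ωB97M-V/def2-TZVP.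

How often such an estimate holds was counted on some computed cases of the class; for further cases it may hold less often.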